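Which bonds change in the step `[BH3-:5][NH3+:1].c1coc([N:7]=[CH2:8])c1>>[BH2:5][NH2:1].c1coc([NH:7][CH3:8])c1`, and what barrier does the calculation give for it?

As drawn, from left to right, this step is a transfer of two hydrogens from an amine borane to an imine.

In the amine borane, B5 bears three hydrogens, H5 among them, and N1 bears three hydrogens, H1 among them; B5 and N1 are joined to each other, with a formal negative charge on B5 and a formal positive charge on N1. In the imine, C8 is a methylene end doubly bonded to N7, and N7 bears a furan ring at the ring carbon next to the ring oxygen. H1 passes from N1 to N7: H1-N1 breaks and H1-N7 forms. H5 passes from B5 to C8: B5-H5 breaks and H5-C8 forms. C8-N7 drops to a single bond. On the product side, B5 and N1 carry two hydrogens each and no formal charge, C8 is a methyl carbon, and N7 bears the former H1.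

A barrier is counted from the separated molecules; every barrier here is an electronic energy at B3LYP-D3(BJ)/def2-SVP; the structures are the gas-phase ones throughout, and a solvent model is laid on them in single-point calculations. This step's barrier is 2.0 kcal/mol in the gas phase and 6.8 kcal/mol in a conductor-like polarizable continuum model of toluene; that makes a shift of +4.8 kcal/mol. Looking at all 117 counted steps of this class, a median shift of +5.2 kcal/mol is found, and a span of +3.7 kcal/mol to +6.1 kcal/mol for eight of ten; this step, itself counted, lies within that span. Where a further step of this class comes in, to get the barrier in the conductor-like model of toluene, add 5.2 kcal/mol to the one in the gas phase; the margin that goes with the estimate is 1.5 kcal/mol (so far does the span reach from its median); that margin is on the change of medium alone. Taking this step as the case, 2.0 kcal/mol plus 5.2 kcal/mol is 7.2 kcal/mol; the barrier computed in the conductor-like model of toluene is 6.8 kcal/mol, and that leaves 0.4 kcal/mol, inside the margin; had nothing been added, 4.8 kcal/mol would lie between the two.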